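`O=[C:1]=[CH:8]C(F)(F)F.COC(=O)OC[CH:2]=[O:9]`

Two new bonds have to be made in this step: C8-C2 and C1-O9. In `O=[C:1]=[CH:8]C(F)(F)F`, C1 and C8 are doubly bonded, and C8 carries the trifluoromethyl group. In `COC(=O)OC[CH:2]=[O:9]`, C2 is the carbon of the aldehyde group and is doubly bonded to O9. C8-C1 drops to a single bond, and C2-O9 drops to a single bond in the same step. Nothing is broken outright: both of these atom pairs stay joined in `COC(=O)OC[C@H:2]1[O:9][C:1](=O)[C@H:8]1C(F)(F)F`, where C2, C8, C1 and O9 make up a four-membered ring. C1 keeps its other oxygen as a carbonyl group.

The drawn structures say which atoms are joined, and they carry no energy. The saddle point and the minima on both sides were optimised at B3LYP-D3(BJ)/def2-SVP in the gas phase, and every other level in this discussion is a single point on those geometries. How high is the barrier at the level of the geometries themselves? What does B3LYP-D3(BJ)/def2-TZVP give on the same structures, and what does ωB97X-D/def2-SVP give? How far does each of those numbers stand from the one at the geometry's own level?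

The level is B3LYP-D3(BJ)/def2-SVP in the gas phase and the energies are given in electronic energy, unless something else is named; a barrier is counted from the separated molecules. For this step the calculation arrives at a 20.2 kcal/mol barrier in electronic energy above the separated molecules at B3LYP-D3(BJ)/def2-SVP in the gas phase. Changing the basis set on the same structures yields a 25.2 kcal/mol barrier in electronic energy above the separated molecules at B3LYP-D3(BJ)/def2-TZVP//B3LYP-D3(BJ)/def2-SVP in the gas phase. The single point with the second functional gives a 23.8 kcal/mol barrier in electronic energy above the separated molecules at ωB97X-D/def2-SVP//B3LYP-D3(BJ)/def2-SVP in the gas phase.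

The same three levels can be asked about the two sides of the step, the separated molecules on the left and the closed ring on the right. What do they give there? The sequence opens with a reaction energy in electronic energy between the separate, relaxed molecules of the two sides at B3LYP-D3(BJ)/def2-SVP in the gas phase that comes to -32.4 kcal/mol. Next comes a reaction energy in electronic energy between the separate, relaxed molecules of the two sides at B3LYP-D3(BJ)/def2-TZVP//B3LYP-D3(BJ)/def2-SVP in the gas phase that comes to -25.2 kcal/mol. The third entry is a reaction energy in electronic energy between the separate, relaxed molecules of the two sides at ωB97X-D/def2-SVP//B3LYP-D3(BJ)/def2-SVP in the gas phase that comes to -37.5 kcal/mol.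

Now the barriers once more, each set against the geometry's own level and taken in the same order. For the change of basis set, going from B3LYP-D3(BJ)/def2-SVP to B3LYP-D3(BJ)/def2-TZVP//B3LYP-D3(BJ)/def2-SVP, in electronic energy in the gas phase, raises the barrier, counted from the separated molecules, by 5.0 kcal/mol. For the change of functional, going from B3LYP-D3(BJ)/def2-SVP to ωB97X-D/def2-SVP//B3LYP-D3(BJ)/def2-SVP, in electronic energy in the gas phase, raises the barrier, counted from the separated molecules, by 3.6 kcal/mol.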